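Look at what the forecaster had in hand: the structures, the bonds that change and the questions asked. It had no number from the calculation, and you are in the same position as you read this drawing. Here is the step: `c1ccc(-c2cn[c:6]([N:7]=[N+:2]=[N-:8])[n:1]c2)cc1>>c1ccc(-c2cn[c:6]3[n:7][n:2][n:8][n:1]3c2)cc1`.

What can you read off it? On the left, a six-membered ring with two ring nitrogens carries a phenyl group on one carbon and an azide chain on C6. The chain runs N7, N2, N8, and N8 is its free end. N1 is a ring atom bonded to C6. On the right, N8 is bonded to N1, and N1-N8 is the new bond. The product has a five-membered ring fused to the six-membered ring.

The step drawn here, read from left to right, is an azide-tetrazole ring closure.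

So what would you reason from here? The forecaster reasoned that the lone pair on N1 would attack N8. It expected the lowest minimum of the reactant to have the azide turned away from N1, and it reasoned that a conformational cost would be folded into the barrier, but this was a mistake: the two ring nitrogens are equivalent, so the energy is the same whichever one the azide faces. The forecaster argued that the second ring nitrogen would draw electron density from N1 and that this would push the barrier up. The phenyl group should matter little from its remote position. The azide would have to bend at N2, and that bending should cost energy. The forecaster reasoned that the gain from the new ring would arrive only late. From these costs it judged how high the barrier would be.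

And the transition state? The forecaster pictured the azide already bent there, and it judged the N1-N8 distance from that picture. It concluded that the transition state would be central.

Now turn to the calculation. The level is ωB97M-V/def2-TZVP//B3LYP-D3(BJ)/def2-SVP in the gas phase and the energies are given in electronic energy, unless something else is named; a barrier is counted from the reactant at its lowest located minimum. What does a surrounding medium do to the climb? Going from the gas phase to the SMD (solvation model based on density) continuum model of toluene at B3LYP-D3(BJ)/def2-SVP, in electronic energy, lowers the barrier, counted from the reactant at its lowest located minimum, by 1.7 kcal/mol. Two other continuum models come next: going from the gas phase to a conductor-like polarizable continuum model of acetonitrile at B3LYP-D3(BJ)/def2-SVP, in electronic energy, lowers the barrier, counted from the reactant at its lowest located minimum, by 2.0 kcal/mol, and going from the gas phase to the SMD (solvation model based on density) continuum model of acetonitrile at B3LYP-D3(BJ)/def2-SVP, in electronic energy, lowers the barrier, counted from the reactant at its lowest located minimum, by 3.0 kcal/mol. Now vary the method. Keeping the structures of the saddle point and of the minima on both sides as B3LYP-D3(BJ)/def2-SVP gave them, the barrier in electronic energy above the reactant at its lowest located minimum in the gas phase is 24.8 kcal/mol at B3LYP-D3(BJ)/def2-SVP, 21.9 kcal/mol at B3LYP-D3(BJ)/6-31G(d), 24.6 kcal/mol at B3LYP-D3(BJ)/def2-TZVP, 25.9 kcal/mol at ωB97X-D/def2-TZVP and 24.0 kcal/mol at ωB97M-V/def2-TZVP. The blind forecast of 23.0 kcal/mol for the barrier in electronic energy above the reactant at its lowest located minimum at ωB97M-V/def2-TZVP//B3LYP-D3(BJ)/def2-SVP in the gas phase was 1.0 kcal/mol too low, which counts as a hit.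

What separates the two ends of the step? The calculation has a 0.7 kcal/mol reaction energy in electronic energy between the separate, relaxed molecules of the two sides at ωB97M-V/def2-TZVP//B3LYP-D3(BJ)/def2-SVP in the gas phase.

What does the saddle point look like in its vibrations? The structure has a single imaginary frequency of 311i cm-1. Along the path the bonds change in one stage.

Now go to the new bond, and take the product end of the path. There you find an N1-N8 distance of 1.35 Å at the product end of the path. Back along the path, the transition state has an N1-N8 distance of 1.94 Å at the transition state. The forecast of 2.00 Å for N1-N8 was 0.06 Å too long, which counts as a hit.

Next, look at the electrons. Charges are IAO charges and bond orders are Wiberg bond orders in the IAO basis, at B3LYP-D3(BJ)/def2-SVP. On one of the two atoms that bond, you can set -0.33 e on N1 at the reactant end of the path beside -0.19 e on N1 at the transition state. On its partner, the pair is -0.12 e on N8 at the reactant end of the path and -0.06 e on N8 at the transition state.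

How far have the bonds come? The structure carries a bond order of 0.48 for N1-N8, with a bond order of 1.21 for C6-N7 and a bond order of 2.07 for N2-N8. N1-N8 has made 39% of its change in bond order. The blind forecast that the transition state would be central does not hold: the transition state is early.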